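`Clc1cc[n:6]cc1.CO[CH2:9][Br:4]`

Two partners to read first. N6 is the ring nitrogen of `Clc1cc[n:6]cc1`, with chlorine on the ring carbon para to it. In `CO[CH2:9][Br:4]`, C9 is a methylene carbon that bears Br4 and a methoxy oxygen. The step as drawn: `Clc1cc[n:6]cc1.CO[CH2:9][Br:4]>>CO[CH2:9][n+:6]1ccc(Cl)cc1.[Br-:4]`. As drawn, from left to right, this step is a Menshutkin-type alkylation of an azine or azole at nitrogen by an alkyl halide. N6-C9 forms and C9-Br4 breaks. On the right, the ring has a formal positive charge on N6 and Br4 stands alone as bromide.

From these structures alone, one would expect the oxygen on C9 to matter most. The forecaster reasoned that its lone pair would stabilize positive charge building on C9. The forecaster inferred that C9-Br4 would lengthen ahead of the approach of N6 and would change before N6-C9. The forecaster argued that loss of bromide assisted this way would need little nitrogen-carbon bonding to reach the saddle. A polar medium should also stabilize the charge separation on the product side and shift the saddle toward the reactants. The forecaster concluded that the transition state would be early. The chlorine should lower the nucleophilicity of N6 and add a little to the barrier. The forecaster judged that the activation by oxygen would subtract a lot, and that bromide would be a good leaving group. The forecaster pictured the carbon-bromine stretch coming before the saddle and the nitrogen-carbon contraction coming behind it. The forecaster reasoned that these staggered changes would give one transition state on a path in two stages.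

Now to walk the path from the reactant end. For the energies, here the level is B3LYP-D3(BJ)/ma-def2-SVP (with p functions on hydrogen) in a conductor-like polarizable continuum model of acetonitrile, energies are told in electronic energy and a barrier is measured from the complex of the two partners, save where something else is named; the geometries were optimised in that medium too. For the bonds, the bond orders are of Wiberg's kind, in the IAO basis and the charges are IAO charges. The two to watch are N6-C9 and C9-Br4.

At 1% of the stretch of the path in which the bonds change, the electronic energy at B3LYP-D3(BJ)/ma-def2-SVP (with p functions on hydrogen) in a conductor-like polarizable continuum model of acetonitrile is 1.4 kcal/mol above the complex of the two partners, with N6-C9 at 2.84 Å (bond order 0.03), C9-Br4 at 2.15 Å (0.76).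

Where does the transition state lie? The transition state lies at 37% of the stretch of the path in which the bonds change. At the saddle, C9-Br4 is further along than N6-C9 at the transition state. The blind forecast that the transition state would be early holds: early or late is judged here by the bond orders: on average the two forming and breaking bonds have come 36% of their way at the transition state (early under 40%, late over 60%), which makes it early; the place on the way, in per cent of the stretch, is a second measure.

How high is the saddle? The calculation puts the climb at a 7.7 kcal/mol barrier at ωB97M-V/def2-TZVP//B3LYP-D3(BJ)/ma-def2-SVP (with p functions on hydrogen) in a conductor-like polarizable continuum model of acetonitrile, in electronic energy, above the complex of the two partners. Beside it stands a 4.5 kcal/mol barrier at B3LYP-D3(BJ)/ma-def2-SVP (with p functions on hydrogen) in a conductor-like polarizable continuum model of acetonitrile, in electronic energy, above the complex of the two partners. The blind forecast of 12.0 kcal/mol for the barrier in electronic energy above the complex of the two partners at B3LYP-D3(BJ)/ma-def2-SVP (with p functions on hydrogen) in a conductor-like polarizable continuum model of acetonitrile lies 7.5 kcal/mol over the calculated value.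

Do N6-C9 and C9-Br4 change together or one after the other? C9-Br4 has made half of its change by 32% of the stretch of the path in which the bonds change, and N6-C9 has made half of its change by 67% of that stretch. The blind forecast that C9-Br4 would change before N6-C9 along the path holds: along the path C9-Br4 changes before N6-C9.

On the shape of the path, the forecast that the path would run in two stages does not hold: the path has a single stage.

Back to N6-C9 and C9-Br4 for the last look along the stretch. At 98% of the stretch of the path in which the bonds change, the electronic energy at B3LYP-D3(BJ)/ma-def2-SVP (with p functions on hydrogen) in a conductor-like polarizable continuum model of acetonitrile is 12.4 kcal/mol below the complex of the two partners, with N6-C9 at 1.64 Å (bond order 0.79), C9-Br4 at 3.32 Å (0.02). The point at 98% of that stretch is not the path's end: its energy stands 8.3 kcal/mol above the minimum at the product end of the path. The step as a whole has a reaction energy of -20.7 kcal/mol at B3LYP-D3(BJ)/ma-def2-SVP (with p functions on hydrogen) in a conductor-like polarizable continuum model of acetonitrile, in electronic energy, between the minima at the two ends of the path.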